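A: The bonds to make and break can be read off `C[C:2]([CH3:10])=[CH:5][N-:9][N+:7]#[C:3]c1ccoc1>>C[C:2](=[CH2:10])/[CH:5]=[N:9]\[N:7]=[CH:3]\c1ccoc1`: H10-C3 forms and H10-C10 breaks.

B: What kind of step is that?

A: As drawn, from left to right, this step is a [1,6] shift of hydrogen from a methyl group, cis to the dipole on the far carbon of the vinyl group, to the nitrile carbon of an N-vinyl nitrile imine, giving an azine. This shift is one of two rival steps of this nitrile imine, and this calculation does not show it to beat the other, ring closure to a 4H-pyrazole.

B: What stands on the reacting atoms?

A: C10 is a methyl carbon on C2, and C2 carries another methyl group as well. C3 carries the five-membered oxygen ring. Between C10 and C3 runs a chain: C2, C5, N9 and N7. On the left, N9 bears the negative charge and N7 the positive one.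

B: And the chain on the right?

A: C10-C2 rises to a double bond, C2-C5 drops to a single bond, and C5-N9 rises to a double bond. N7-C3 is drawn triple on the left and double on the right.

B: Where is H10 at the saddle point? Is it nearer one carbon?

A: The optimised structure has 1.38 Å for H10-C3 and 1.35 Å for H10-C10 at the transition state. The ends of the path have an H10-C10 distance of 1.10 Å at the reactant end of the path and an H10-C3 distance of 1.10 Å at the product end of the path. For the bonds themselves, bond orders are Wiberg bond orders in the IAO basis and charges are IAO charges, at B3LYP-D3(BJ)/def2-SVP.

B: Which of the two bonds to H10 has come further?

A: H10-C3 has made 47% of its change in bond order at the transition state, and H10-C10 has made 49% of its change in bond order. H10-C10 and H10-C3 are about equally far along at the transition state.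

B: What does the chain look like at that point?

A: Nearest the methyl end, the saddle point has C10-C2 with a bond order of 1.28 at the transition state, C2-C5 with a bond order of 1.48 and C5-N9 with a bond order of 1.32. On the nitrogen side it has N9-N7 with a bond order of 1.40 and N7-C3 with a bond order of 1.87.

B: Where does that place it between reactant and product?

A: The transition state is central, and the path has a single stage.

B: How high is the climb?

A: For the energies, here the level is ωB97M-V/def2-TZVP//B3LYP-D3(BJ)/def2-SVP in the gas phase, energies are told in free energy (low modes after Grimme, 1 atm) and a barrier is measured from the reactant at its lowest located minimum, save where something else is named. The calculation gives a barrier of 25.4 kcal/mol at ωB97M-V/def2-TZVP//B3LYP-D3(BJ)/def2-SVP in the gas phase, in free energy (low modes after Grimme, 1 atm), above the reactant at its lowest located minimum.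

B: Where does the step end?

A: It ends at a -23.8 kcal/mol reaction energy at ωB97M-V/def2-TZVP//B3LYP-D3(BJ)/def2-SVP in the gas phase, in free energy (low modes after Grimme, 1 atm), between the reactant and the product, each at its lowest located minimum.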